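What could the forecaster see? Only the drawn structures, the bonds that change, and the question asked; it had no energy, no length and no charge from any calculation. The reactant is `C1O[CH:8]=[N:6][CH2:3]1`, a five-membered ring in which N6 is doubly bonded to C8 and singly bonded to C3. The product is `C1[O+]=[CH:8][NH:6][CH-:3]1`, drawn with a negative formal charge on C3 and a positive one on the ring oxygen. Between the two drawings C3-H3 breaks and N6-H3 forms. C3 and N6 are neighbours, so H3 changes its place from one atom to the adjacent one. At the saddle point the reacting atoms C3, H3 and N6 form a ring of three atoms.

How high should the barrier be? The forecaster reasoned that the product carries separated charges with nothing on C3 to steady the negative one. It expected the product to lie high above the reactant, since no solvent would help. The forecaster pictured a tight triangle of atoms with poor overlap for the shift. It thought that the lone pair on N6 could let H3 migrate partly as a proton, which should ease the cost somewhat. The forecaster assumed that the functional and the use of enthalpy would shade the value downward.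

What should the transition state look like? The forecaster argued that a step so costly in energy should have a transition state resembling the product. It expected C3-H3 to be heavily stretched and N6-H3 to be close to its final length. The forecaster thought that the triangle over the bond between C3 and N6 would keep both distances from growing very long.

The data set of Grambow, Pattanaik and Green gives the saddle point and the energies at B97-D3/def2-mSVP: enthalpies in the gas phase, each side as the set optimised it. Ours, at B3LYP-D3(BJ)/def2-SVP on the set's geometries, are the bond orders (Wiberg, IAO basis), the IAO charges and any energy named at that level. The set checked that the motion of the imaginary mode fits the bonds that change, and it reports no path followed down from the saddle point.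

How long is the forming bond? The optimised saddle point has N6-H3 measuring 1.13 Å at the transition state, beside N6-H3 measuring 1.02 Å in the product. On this distance, the blind forecast of 1.15 Å for N6-H3 at the transition state came out 0.02 Å too long, which counts as a hit.

And the breaking bond? The calculation finds C3-H3 measuring 1.10 Å in the reactant and C3-H3 measuring 1.52 Å at the transition state. The forecast of 1.45 Å for C3-H3 came out 0.07 Å too short, which counts as a hit.

How far have the bond orders come? The saddle point shows N6-H3 with a bond order of 0.59 and C3-H3 with a bond order of 0.29. In shares, on average the two forming and breaking bonds stand at 68% of their change in bond order. The neighbouring bond appears as N6-C8 with a bond order of 1.53. As to where the saddle point stands: the blind forecast that the transition state would be late holds: the transition state is late.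

Where does the charge sit? The carbon carries -0.16 e on C3 in the reactant and -0.31 e on C3 at the transition state. The migrating hydrogen has 0.14 e on H3 in the reactant and 0.30 e on H3 at the transition state.

What do the energies say? The step comes with a 49.3 kcal/mol reaction energy. For the way back there is a reverse barrier above the product that comes to 26.7 kcal/mol. In the forward direction the data set has a barrier above the reactant that comes to 76.0 kcal/mol. Against that value, the blind forecast of 70.0 kcal/mol for the barrier came out 6.0 kcal/mol too low.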